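How high is the barrier of this step, and which number should I call the barrier?

Start from the drawing: `O=[S:9]1(=O)[CH2:2][CH:8]=[CH:4][CH:7]=[C:10](c2ccccn2)[CH2:5]1>>O=[S:9]=O.c1ccc([C:10](/[CH:7]=[CH:4]\[CH:8]=[CH2:2])=[CH2:5])nc1`. The reactant's ring has seven members. S9 carries two oxygens and is bonded to the methylene carbons C2 and C5. C10 sits next to C5 and carries a pyridine ring, joined through the carbon beside the ring nitrogen. C8 sits next to C2 and carries one hydrogen. Comparing the two sides, C2-S9 and C5-S9 both break. C2-C8 rises to a double bond, as do C4-C7 and C10-C5. C8-C4 drops to a single bond, as does C7-C10.

As drawn, from left to right, this step is a cheletropic loss of sulfur dioxide from a 2,7-dihydrothiepine 1,1-dioxide to a hexa-1,3,5-triene whose middle double bond is cis along the chain.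

From the structures one would expect breaking two strong carbon-sulfur bonds at once to be costly. The forecaster reasoned that a further conjugated double bond would repay much of that cost. It expected a barrier below that of a simple stepwise homolysis. The forecaster judged the energy balance of the whole step to be close. It weighed the two lost carbon-sulfur bonds against one additional carbon-carbon double bond. It expected the step to end uphill in electronic energy.

Now to the calculation. The level is ωB97M-V/def2-TZVP//B3LYP-D3(BJ)/def2-SVP in the gas phase and the energies are given in electronic energy, unless something else is named; a barrier is counted from the reactant at its lowest located minimum. The saddle point stands at a 36.9 kcal/mol barrier in electronic energy above the reactant at its lowest located minimum at ωB97M-V/def2-TZVP//B3LYP-D3(BJ)/def2-SVP in the gas phase. The blind forecast of 30.0 kcal/mol for the barrier in electronic energy above the reactant at its lowest located minimum at ωB97M-V/def2-TZVP//B3LYP-D3(BJ)/def2-SVP in the gas phase was 6.9 kcal/mol too low.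

That is the bare electronic figure, and the other kinds of energy can be taken in turn. Zero-point energy comes first, with a 34.2 kcal/mol barrier in electronic energy with zero-point energy above the reactant at its lowest located minimum at ωB97M-V/def2-TZVP//B3LYP-D3(BJ)/def2-SVP in the gas phase. Enthalpy comes next, with a 34.8 kcal/mol barrier in enthalpy above the reactant at its lowest located minimum at ωB97M-V/def2-TZVP//B3LYP-D3(BJ)/def2-SVP in the gas phase. Free energy then appears as a 33.2 kcal/mol barrier in free energy (harmonic, 1 atm) above the reactant at its lowest located minimum at ωB97M-V/def2-TZVP//B3LYP-D3(BJ)/def2-SVP in the gas phase.

The treatment of low modes after Grimme gives each vibration an entropy between that of a harmonic oscillator and that of a free rotor, closer to the rotor the softer the vibration, while zero-point energy and enthalpy stay harmonic. With that treatment the calculation arrives at a 33.4 kcal/mol barrier in free energy (low modes after Grimme, 1 atm) above the reactant at its lowest located minimum at ωB97M-V/def2-TZVP//B3LYP-D3(BJ)/def2-SVP in the gas phase. A change of standard state gives a 33.4 kcal/mol barrier in free energy (low modes after Grimme, 1 M) above the reactant at its lowest located minimum at ωB97M-V/def2-TZVP//B3LYP-D3(BJ)/def2-SVP in the gas phase. For the harmonic treatment, the same change gives a 33.2 kcal/mol barrier in free energy (harmonic, 1 M) above the reactant at its lowest located minimum at ωB97M-V/def2-TZVP//B3LYP-D3(BJ)/def2-SVP in the gas phase.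

There is also the question of where the count begins. The minimum at the end of the path is a starting point of its own, and from it we have a 36.9 kcal/mol barrier in electronic energy above the minimum at the reactant end of the path at ωB97M-V/def2-TZVP//B3LYP-D3(BJ)/def2-SVP in the gas phase.

Finally, where does the step lead? The two sides differ by a reaction energy of 24.9 kcal/mol in electronic energy between the separate, relaxed molecules of the two sides at ωB97M-V/def2-TZVP//B3LYP-D3(BJ)/def2-SVP in the gas phase. The blind forecast of 8.0 kcal/mol for the reaction energy in electronic energy between the separate, relaxed molecules of the two sides at ωB97M-V/def2-TZVP//B3LYP-D3(BJ)/def2-SVP in the gas phase was 16.9 kcal/mol too low. The path itself has a reaction energy of 24.7 kcal/mol in electronic energy between the minima at the two ends of the path at ωB97M-V/def2-TZVP//B3LYP-D3(BJ)/def2-SVP in the gas phase. The geometry method gives a reaction energy of 13.9 kcal/mol in electronic energy between the minima at the two ends of the path at B3LYP-D3(BJ)/def2-SVP in the gas phase.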